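Question: for the loss of acetylene from the vinyl ester `C=COC(=O)C(O)O`, how high is the barrier, how long are the two bonds to the moving hydrogen at the transition state, and where along the path does that transition state lie?

The forecaster could see the drawn structures, the list of bonds that change, and the method and medium that were asked for. No energy, no optimised length and no bond order was available to it. The labelled reaction is `OC(O)[C:7](=[O:6])[O:4][CH:8]=[CH2:1]>>OC(O)[C:7]([OH:6])=[O:4].[CH:1]#[CH:8]`. Read off the drawing, H1 sits on the terminal vinyl carbon C1, C1 is doubly bonded to C8, and C8 hangs on the ester oxygen O4. O4 is joined to the acyl carbon C7, which carries the carbonyl oxygen O6 and a carbon with two hydroxyl groups. In the step O6-H1 forms, C1-H1 breaks and C8-O4 breaks. C8-C1 rises to a triple bond in the products as drawn, and the carbonyl group changes place from O6 to O4. The products are the acid `[O:4]=[C:7]([OH:6])C(O)O` and acetylene `[CH:1]#[CH:8]`. The reacting atoms H1, C1, C8, O4, C7 and O6 form a ring of six atoms at the transition state.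

From the structures alone, the forecaster reasoned that this elimination should be harder than the loss of an alkene from an alkyl ester. It argued that a vinylic hydrogen would be firmly bound and that no neighbour would make it acidic. The forecaster thought acetylene to be a costly fragment, so that the step should run against a rise in energy. It also expected a further cost from bending the growing alkyne into the cyclic arrangement. The two hydroxyl groups next to C7 were thought to make O6 a somewhat weaker base, which would add to the climb. From the rise in energy the forecaster inferred that the transition state should look like the products. H1 would then be largely handed over, with its old bond to carbon stretched and its new bond to oxygen close to made.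

Now the calculation, beginning with geometry. The optimised reactant shows a C1-H1 distance of 1.09 Å at the reactant end of the path and a C8-O4 distance of 1.39 Å. The saddle point has a single imaginary frequency of 973i cm-1. Its new bond to oxygen comes out as an O6-H1 distance of 1.13 Å at the transition state. On this length, the forecast of 1.20 Å for O6-H1 is 0.07 Å longer than the calculated value and counts as a hit. For reference, the acid carries an O6-H1 distance of 0.98 Å at the product end of the path. The old bond to carbon is found as a C1-H1 distance of 1.49 Å at the transition state. The forecast of 1.40 Å for C1-H1 is 0.09 Å shorter than the calculated value and counts as a hit. The ester bond stands at a C8-O4 distance of 1.95 Å. In the motion across the saddle point, of the stretching of the three forming and breaking bonds in the imaginary mode, C1-H1 makes up 54%, and of the stretching of the three forming and breaking bonds in the imaginary mode, O6-H1 makes up 42%.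

The energies need a convention: energies are given in electronic energy at ωB97M-V/def2-TZVP//B3LYP-D3(BJ)/def2-SVP in the gas phase, unless something else is named, and a barrier is counted from the minimum at the reactant end of the path. The two ends of the path are separated by a reaction energy of 25.3 kcal/mol in electronic energy between the minima at the two ends of the path at ωB97M-V/def2-TZVP//B3LYP-D3(BJ)/def2-SVP in the gas phase. Two other functionals were applied to the same geometries. One yields a barrier of 56.9 kcal/mol in electronic energy above the minimum at the reactant end of the path at B3LYP-D3(BJ)/def2-SVP in the gas phase. The other yields a barrier of 59.7 kcal/mol in electronic energy above the minimum at the reactant end of the path at M06-2X/def2-TZVP//B3LYP-D3(BJ)/def2-SVP in the gas phase. The reference method returns a barrier of 57.4 kcal/mol in electronic energy above the minimum at the reactant end of the path at ωB97M-V/def2-TZVP//B3LYP-D3(BJ)/def2-SVP in the gas phase. Set against it, the blind forecast of 60.0 kcal/mol for the barrier in electronic energy above the minimum at the reactant end of the path at ωB97M-V/def2-TZVP//B3LYP-D3(BJ)/def2-SVP in the gas phase lies 2.6 kcal/mol over the calculated value.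

What remains is the place of the transition state on the path, and that is read from bond orders. Here the charges are IAO charges and the bond orders are of Wiberg's kind, in the IAO basis, at B3LYP-D3(BJ)/def2-SVP. According to the computed path, the path runs in one stage. For the hydrogen transfer, O6-H1 has covered 64% of the way to its product bond order at the transition state, and C1-H1 has covered 67% of the way to its product bond order. For the ester bond, C8-O4 has covered 65% of the way to its product bond order. Over all of them, the three forming and breaking bonds have made 65% of their change in bond order on average. As to position, the blind forecast that the transition state would be late holds: the transition state is late.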